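In `C[CH2:9][CH:3](N)[C:7](C)(C)[O:1]N>>C[CH2:9][C:7](C)(C)[CH:3](N)[O:1]N`, the bonds to be made are C7-C9 and C3-O1, and the bonds to be broken are C3-C9 and C7-O1. Sorted by what happens to the bonds, this step stands with steps that start from one molecule, from two public data sets, recomputed alike, in which likewise a carbon-carbon bond forms, a carbon-oxygen bond forms, a carbon-carbon bond breaks and a carbon-oxygen bond breaks. For the class it counts which bonds change and which of them share an atom, nothing else in the molecule; no member has more than 10 non-hydrogen atoms.

What is the reactant? It is an open chain without a ring. C3 bears one hydrogen, an amino group, C7 and C9, the methylene carbon of an ethyl group. C7 is a quaternary carbon: it bears two methyl groups, C3 and O1. O1 links C7 to the nitrogen of a further amino group.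

How do the four bonds meet? Each bond to be made shares one atom with each bond to be broken: C7-C9 shares C9 with C3-C9 and C7 with C7-O1, and C3-O1 shares C3 with C3-C9 and O1 with C7-O1. At the saddle point the reacting atoms make up a ring of four atoms, C3, C9, C7 and O1.

What is new in the product? C7 now bears the ethyl group, two methyl groups and C3, and no oxygen. C3 now bears O1, one hydrogen, an amino group and C7, and no carbon of the ethyl group.

The geometries come from B3LYP-D3(BJ)/def2-SVP; the barriers, electronic energies in the gas phase, count from the minimum at the reactant end of the path. At M06-2X/def2-TZVP this step's barrier is 86.2 kcal/mol, at ωB97M-V/def2-TZVP 85.7 kcal/mol: a move by -0.5 kcal/mol. Its class, 95 steps computed alike, has a median of -1.0 kcal/mol for that change, with eight of ten from -2.8 kcal/mol to -0.1 kcal/mol: this step lies inside that span. The class's median move, -1.0 kcal/mol, is smaller than the allowance, so it is the allowance that counts; for a next step of this class computed alike, add the class's median to its barrier at M06-2X/def2-TZVP and allow 1.8 kcal/mol either way for the barrier at ωB97M-V/def2-TZVP: of the steps counted, eight of ten or more bear that out. Left as it stands, this step's 86.2 kcal/mol at M06-2X/def2-TZVP lies 0.5 kcal/mol from its barrier at ωB97M-V/def2-TZVP; the class's median added gives a sum of 85.2 kcal/mol, 0.5 kcal/mol away: within the allowance. This step is one of the 95 steps counted.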